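`CC[C:9]#[N+:3][CH2-:4].CC[CH:6]=[C:5](C)C>>CC[C:9]1=[N:3][CH2:4][C:5](C)(C)[C@H:6]1CC`

`CC[C:9]#[N+:3][CH2-:4].C[C:5](C)=[CH:6]C(F)(F)F>>CC[C:9]1=[N:3][CH2:4][C:5](C)(C)[C@H:6]1C(F)(F)F`

The pair shown is made of two reactions of a single class: each time, from left to right as drawn, a 1,3-dipolar cycloaddition of a nitrile ylide to an alkene.

Both reactions start from the same nitrile ylide, with its ethyl group on C9, and in both the alkene carries two methyl groups on C5. The left-hand side of each reaction holds two separate molecules, that ylide and an alkene. Each right-hand side is a single molecule with a five-membered ring of four carbons and one nitrogen. Going round that ring, the atoms are C9, N3, C4, C5 and C6. The right-hand side has two bonds that the left-hand side lacks: C9-C6 forms, and C4-C5 forms. C6-C5 drops to a single bond. The triple bond between C9 and N3 is drawn as a double bond on the right, and the formal charges on N3 and C4 are gone. The one group that changes is the one on C6: an ethyl group in the ethyl member, a trifluoromethyl group in the trifluoromethyl member. It sits directly on C6, an atom whose bonds change. On the left-hand side that atom is one end of the double bond, and on the right-hand side it is the ring carbon joined to C9 and C5.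

Lower means more negative or less positive, and a lower member is named only where the two differ by more than 1.0 kcal/mol; the reaction energies compared are electronic ones, for the gas phase; the structures of reactants and products were optimised once, at B3LYP-D3(BJ)/def2-SVP, and both levels use them; both reaction energies are defined alike: the difference between the separate, relaxed molecules of the two sides, with the left-hand side subtracted.

For the reaction energy at B3LYP/def2-SVP the calculation returns -58.7 kcal/mol for the ethyl member and -62.4 kcal/mol for the trifluoromethyl member; the two differ by 3.7 kcal/mol, with the trifluoromethyl member the lower.

The ethyl member's reaction energy at B3LYP-D3(BJ)/def2-SVP amounts to -68.8 kcal/mol, the trifluoromethyl member's to -71.8 kcal/mol, so that the trifluoromethyl member lies 3.0 kcal/mol lower.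

The difference, the trifluoromethyl member's reaction energy less the ethyl member's, is what a formal exchange would cost or give: the trifluoromethyl member's reaction forwards together with the ethyl member's backwards.

As the level changes, the ethyl member's reaction energy shifts by -10.1 kcal/mol, the trifluoromethyl member's by -9.4 kcal/mol; the difference between the two changes by 0.7 kcal/mol, from -3.7 kcal/mol to -3.0 kcal/mol.

From 315 reactions of this class 328 pairs were formed and counted: a reaction energy shifts by 7.4 kcal/mol in the median, a difference by 0.7 kcal/mol (sizes only); eight in ten differences change by 1.3 kcal/mol at most; a lower member can be named at B3LYP/def2-SVP in 192 pairs: at B3LYP-D3(BJ)/def2-SVP the same member is lower in 170, the other in 2, and the call is too close in 20; this pair is one of the pairs counted for the class.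

Looking ahead to the next pair of this class, the difference at B3LYP/def2-SVP is kept as the estimate at B3LYP-D3(BJ)/def2-SVP, with 1.3 kcal/mol either way covering eight cases out of ten; the lower member stays the lower in 170 of 192 pairs that can be ranked; single reaction energies are shifted at least twice as much, 7.4 kcal/mol against 0.7 kcal/mol in the median; the counts compare one setting with the other and give no verdict on either level.

Held against that rule, this pair's difference changes by 0.7 kcal/mol, within the rule's 1.3 kcal/mol; at B3LYP/def2-SVP as at B3LYP-D3(BJ)/def2-SVP, the lower reaction energy belongs to the trifluoromethyl member.

How often such an estimate holds was counted on some computed cases of the class; for further cases it may hold less often.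

The reaction energies are better taken from ωB97M-V/def2-TZVP, which on the same geometries gives -76.3 kcal/mol for the ethyl member and -77.4 kcal/mol for the trifluoromethyl member.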